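Take a look at the step on the board today: `CC[N+:1](=[CH2:4])[O-:7].CCC(=O)/[CH:3]=[CH:5]/C>>CCC(=O)[C@H:3]1[O:7][N:1](CC)[CH2:4][C@@H:5]1C`.

On first sight of these structures the forecaster thought that both new bonds should form in one transition state but to unequal extents. As drawn, from left to right, this step is a 1,3-dipolar cycloaddition of a nitrone to an alkene. Partner A is `[CH2:4]=[N+:1]([O-:7])CC`, which bears N1, C4 and O7, and partner B is `C/[CH:5]=[CH:3]/C(=O)CC`, which bears C3 and C5. You can read the essentials off the drawing. C4 is a methylene end joined to N1 by a double bond, N1 carries an ethyl group and O7, C3 carries the propanoyl group, and C5 carries a methyl group. Two bonds must form, C4-C5 and O7-C3, and the product has a five-membered ring. C4-N1 and C5-C3 are drawn double, and each drops to a single bond in the product.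

Which of the new bonds would run ahead, then? The forecaster reasoned that the beta position of the ketone should make C5 the electron-poor end of the double bond. It mistook C4 for the nucleophilic end of the dipole and O7 for the less nucleophilic end, though in a nitrone the nucleophilic end is the oxygen. On that mistaken premise, it thought that joining C4 to C5 would pair the best donor with the best acceptor. It expected C4-C5 to be the shorter of the two distances at the transition state and O7-C3 the longer one. It guessed a value for each distance. The forecaster reasoned that two molecules combining into one should carry the free-energy barrier above the electronic one, and it guessed a figure for that barrier. It judged that the transition state should be central.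

Now open the calculation, and start with C4-C5. The optimised saddle point has a C4-C5 distance of 1.99 Å at the transition state, and the path ends with a C4-C5 distance of 1.55 Å at the product end of the path. The blind forecast of 2.18 Å for C4-C5 at the transition state was 0.19 Å too long.

And the other new bond? The same structure has an O7-C3 distance of 2.29 Å, and the path ends with an O7-C3 distance of 1.42 Å at the product end of the path. The blind forecast of 2.38 Å for O7-C3 at the transition state was 0.09 Å too long, which counts as a hit.

How far have the bonds come, then? To answer that you need a yardstick, and bond orders are Wiberg bond orders in the IAO basis and charges are IAO charges, at B3LYP-D3(BJ)/def2-SVP. The new bonds stand at a bond order of 0.50 for C4-C5 at the transition state and a bond order of 0.27 for O7-C3. Among the bonds already present you find a bond order of 1.30 for C4-N1, a bond order of 1.41 for C5-C3 and a bond order of 1.26 for N1-O7. Turn those figures for the new bonds into progress: C4-C5 has made 51% of its change in bond order, and O7-C3 has made 28% of its change in bond order. The two forming bonds have made 40% of their change in bond order on average. The blind forecast that the transition state would be central does not hold: the transition state is early.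

What motion carries the system across the saddle point? The calculation has a single imaginary frequency of 466i cm-1, and of the stretching of the two forming bonds in the imaginary mode, C4-C5 makes up 90%.

Which pair of frontier orbitals lies closer, do you think? Here is the comparison: the gap from the HOMO of partner A to the LUMO of partner B at B3LYP-D3(BJ)/def2-SVP, 4.7 eV, is smaller than the gap from the HOMO of partner B to the LUMO of partner A at B3LYP-D3(BJ)/def2-SVP, 6.0 eV.

Now for the energies, and here the level is ωB97M-V/def2-TZVP//B3LYP-D3(BJ)/def2-SVP in the gas phase, energies are told in free energy (harmonic, 1 atm) and a barrier is measured from the separated molecules, save where something else is named. What does each partner pay to reach the shape it has at the saddle point? The electronic distortion energy of partner A at B3LYP-D3(BJ)/def2-SVP in the gas phase, 14.0 kcal/mol, is larger than that of partner B, 11.0 kcal/mol. Against that bill stands an electronic interaction energy of -22.6 kcal/mol between the two distorted partners at the transition state at B3LYP-D3(BJ)/def2-SVP in the gas phase.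

Where does the path end? Across the whole step comes a reaction energy of -15.0 kcal/mol between the separate, relaxed molecules of the two sides, in free energy (harmonic, 1 atm) at ωB97M-V/def2-TZVP//B3LYP-D3(BJ)/def2-SVP in the gas phase.

And how high is the climb? In the electronic picture you meet a barrier of 2.3 kcal/mol above the separated molecules, in electronic energy at B3LYP-D3(BJ)/def2-SVP in the gas phase. The figure to close on is a barrier of 23.3 kcal/mol above the separated molecules, in free energy (harmonic, 1 atm) at ωB97M-V/def2-TZVP//B3LYP-D3(BJ)/def2-SVP in the gas phase. The blind forecast of 25.0 kcal/mol for the barrier in free energy (harmonic, 1 atm) above the separated molecules at ωB97M-V/def2-TZVP//B3LYP-D3(BJ)/def2-SVP in the gas phase was 1.7 kcal/mol too high, which counts as a hit.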